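`CO[C:8](=O)[C@@:7]1(C)[CH:9]=[CH:3][CH:5]=[CH:6]1`

A: In the reactant, C7 carries a methyl group and the ester group, whose carbonyl carbon is C8. Its ring neighbour C9 carries one hydrogen and is joined by a double bond to C3.

B: What size is the ring?

A: Five carbons, with two double bonds as drawn. The step is drawn as `CO[C:8](=O)[C@@:7]1(C)[CH:9]=[CH:3][CH:5]=[CH:6]1>>CO[C:8](=O)[C@@H:9]1[C:7](C)=[CH:6][CH:5]=[CH:3]1`.

B: Which bonds change?

A: The step drawn here, read from left to right, is a [1,5]-sigmatropic shift of an acyl group around a cyclopentadiene ring. C8-C9 forms and C8-C7 breaks. C7-C6 rises to a double bond, C3-C5 rises to a double bond, C9-C3 drops to a single bond and C5-C6 drops to a single bond. C7 keeps its methyl group, and C9 ends up with the ester group and its hydrogen.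

B: What would one expect from the structures alone?

A: The forecaster reasoned that a carbonyl carbon should be a good migrating centre. It argued that the empty pi-type orbital of that carbon could accept density from the diene in a bridged transition state. It expected the methyl group on C7 to push the ester group toward C9 and loosen C8-C7. Both features should ease the climb. For the energy of the step, the forecaster reasoned that the ester group would sit on a saturated ring carbon on both sides. It expected the methyl group to gain from moving onto a double bond, so the step should run downhill.

B: How high is the saddle point?

A: The level is ωB97M-V/def2-TZVP//B3LYP-D3(BJ)/def2-SVP in the gas phase and the energies are given in electronic energy, unless something else is named; a barrier is counted from the reactant at its lowest located minimum. The calculation gives a barrier of 30.7 kcal/mol in electronic energy above the reactant at its lowest located minimum at ωB97M-V/def2-TZVP//B3LYP-D3(BJ)/def2-SVP in the gas phase. The blind forecast of 23.0 kcal/mol for the barrier in electronic energy above the reactant at its lowest located minimum at ωB97M-V/def2-TZVP//B3LYP-D3(BJ)/def2-SVP in the gas phase was 7.7 kcal/mol too low.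

B: That is the bare electronic energy. What comes next?

A: Next comes a barrier of 29.3 kcal/mol in electronic energy with zero-point energy above the reactant at its lowest located minimum at ωB97M-V/def2-TZVP//B3LYP-D3(BJ)/def2-SVP in the gas phase. The enthalpy of activation is the heat taken up at constant pressure in going from the reactant to the saddle point. Here the climb comes out as a barrier of 29.2 kcal/mol in enthalpy above the reactant at its lowest located minimum at ωB97M-V/def2-TZVP//B3LYP-D3(BJ)/def2-SVP in the gas phase. Then there is a barrier of 30.1 kcal/mol in free energy (harmonic, 1 atm) above the reactant at its lowest located minimum at ωB97M-V/def2-TZVP//B3LYP-D3(BJ)/def2-SVP in the gas phase.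

B: And the low modes?

A: Their treatment gives a barrier of 29.6 kcal/mol in free energy (low modes after Grimme, 1 atm) above the reactant at its lowest located minimum at ωB97M-V/def2-TZVP//B3LYP-D3(BJ)/def2-SVP in the gas phase.

B: The standard state?

A: The other choice gives a barrier of 30.1 kcal/mol in free energy (harmonic, 1 M) above the reactant at its lowest located minimum at ωB97M-V/def2-TZVP//B3LYP-D3(BJ)/def2-SVP in the gas phase. With the low modes treated as before, it gives a barrier of 29.6 kcal/mol in free energy (low modes after Grimme, 1 M) above the reactant at its lowest located minimum at ωB97M-V/def2-TZVP//B3LYP-D3(BJ)/def2-SVP in the gas phase.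

B: Now keep the geometries and vary the level.

A: The barrier in electronic energy above the reactant at its lowest located minimum in the gas phase, always with the saddle point and the minima on both sides as optimised at B3LYP-D3(BJ)/def2-SVP, comes to 27.9 kcal/mol at B3LYP-D3(BJ)/def2-SVP, 28.2 kcal/mol at B3LYP-D3(BJ)/6-31G(d), 29.0 kcal/mol at B3LYP-D3(BJ)/def2-TZVP, 29.2 kcal/mol at M06-2X/6-311+G(d,p) and 30.7 kcal/mol at ωB97M-V/def2-TZVP.

B: Counted against the level of the geometries?

A: In electronic energy in the gas phase, the change from B3LYP-D3(BJ)/def2-SVP to B3LYP-D3(BJ)/6-31G(d)//B3LYP-D3(BJ)/def2-SVP moves the barrier, counted from the reactant at its lowest located minimum, by 0.3 kcal/mol, which counts as about the same. In electronic energy in the gas phase, the change from B3LYP-D3(BJ)/def2-SVP to M06-2X/6-311+G(d,p)//B3LYP-D3(BJ)/def2-SVP raises the barrier, counted from the reactant at its lowest located minimum, by 1.3 kcal/mol.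

B: Where does the step lead?

A: The path ends with a reaction energy of -3.6 kcal/mol in electronic energy between the minima at the two ends of the path at B3LYP-D3(BJ)/def2-SVP in the gas phase. It also shows a reaction energy of -2.5 kcal/mol in electronic energy between the minima at the two ends of the path at ωB97M-V/def2-TZVP//B3LYP-D3(BJ)/def2-SVP in the gas phase. The two molecules on their own show a reaction energy of -3.4 kcal/mol in electronic energy between the separate, relaxed molecules of the two sides at ωB97M-V/def2-TZVP//B3LYP-D3(BJ)/def2-SVP in the gas phase. The blind forecast of -3.0 kcal/mol for the reaction energy in electronic energy between the separate, relaxed molecules of the two sides at ωB97M-V/def2-TZVP//B3LYP-D3(BJ)/def2-SVP in the gas phase was 0.4 kcal/mol too high, which counts as a hit.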